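Start at the reactant end of the path, before any bond has started to change, and take the step as drawn: `O=[C:2]=[C:8](Cl)Cl.C[Si](C)(C)[C:7]#[CH:4]>>C[Si](C)(C)[C:7]1=[CH:4][C:2](=O)[C:8]1(Cl)Cl`. As drawn, from left to right, this step is a [2+2] cycloaddition of a ketene with an alkyne to a cyclobutenone.

What do you have in front of you at that end? Two separate molecules. Look at the ketene. C2 is its central carbon: it carries a double bond to oxygen on one side and a double bond to C8 on the other, and it carries nothing else. C8 bears two chlorine atoms and no hydrogen. Now the alkyne. Its two carbons, C4 and C7, share a triple bond. C4 is the end carbon and bears one hydrogen. C7 bears a trimethylsilyl group, a silicon atom with three methyl groups on it.

Which atom meets which? The labels tell you. C8-C7 forms, joining the carbon with the two chlorines to the carbon with the silicon. C2-C4 forms, joining the carbonyl carbon to the carbon with the hydrogen. Those are the two new bonds, and they close C2, C4, C7 and C8 into the four-membered ring of the product.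

And what breaks? No pair of bonded atoms comes apart here, and nothing leaves: every atom of the two molecules stands in the product. C8-C2 drops to a single bond. C4-C7 drops to a double bond.

Now walk around the ring of the product, atom by atom. C2 keeps its oxygen as a ring carbonyl, and its neighbours in the ring are C4 and C8. C8 keeps both chlorines and now has C2 and C7 as its ring neighbours. C7 keeps the trimethylsilyl group and stands in the ring's double bond. C4, the other carbon of that double bond, keeps its hydrogen and is joined to C2.

What stands next to what, then? The carbon with the two chlorines lies between the carbonyl carbon and the carbon with the silicon. The carbonyl carbon lies between the carbon with the two chlorines and the carbon with the hydrogen. So every one of the four ring carbons bears something different, and you can tell them apart by their groups alone.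

At B3LYP-D3(BJ)/def2-SVP in the gas phase: electronic energies, counted from the complex of the two partners; a bond's progress is the share made of its change in Wiberg bond order between the path's two ends. 14.6 kcal/mol is the barrier, -46.5 kcal/mol the reaction energy. The saddle point in numbers: C8-C7 2.79 Å (bond order 0.10) and C2-C4 1.84 Å (bond order 0.45). The 54 steps of its class, computed alike, have a median of 36% for how far the two forming bonds have come at the saddle point, and eight of ten lie between 22% and 46%; here it is 27% on the mean: this step lies inside that span. Halved at the median of their reaction energies, -40.7 kcal/mol, these steps show a median of 29% at the saddle points of the more downhill half and of 44% in the other half: in this class the bonds have come less far at the saddle points of the more downhill steps; this step is of the more downhill half. Its class beside two others computed alike, in the order of their median reaction energies; each gives that median and the median of how far the bonds have come at the saddle points: this step's class, 54 steps: -40.7 kcal/mol, 36%; a 1,3-dipolar cycloaddition of a nitrile oxide to an imine, 49 steps: -33.2 kcal/mol, 24%; an uncatalysed transfer of two hydrogens from an alcohol to an imine, 92 steps: +4.0 kcal/mol, 51%. Of every 100 steps of this step's class 0 have the bond in C8-C7's place further along at the saddle point, 98 the one in C2-C4's place, and in 2 the two are level or no call can be made; in this step C2-C4 is the further along. A next step of this step's class has 14 points to allow for around the class's median: eight of ten or more of its steps keep within that; less far the more downhill that next step is.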